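The forecaster had only the drawn structures, the list of bonds that change, and the method to be used. It had no energy, no distance and no bond order from the calculation itself.

The starting material is `CN1CC1(O)C=C=N`, with labels `C[N:8]1C[C:3]1(O)[CH:6]=[C:2]=[NH:9]`. A three-membered ring holds the methyl-bearing nitrogen N8, a methylene carbon and C3. C3 also carries a hydroxyl group and the side chain, which runs from C6 through C2 to the terminal nitrogen N9. The product is `[H]/[N:9]=[C:2]1/[CH:6]=[C:3](O)C[N:8]1C`, a five-membered ring. To get there, N8-C2 forms and N8-C3 breaks. On the drawing, C2-C6 drops to a single bond and C3-C6 rises to a double bond. The nitrogen moves from one end of the three-carbon unit to the other, and the reacting atoms N8, C3, C6 and C2 make up a ring of four atoms at the transition state.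

The forecaster reasoned that C2 would be the site open to attack by the lone pair of N8. It thought that the ring bond from N8 to C3 would be the weakest link in the molecule. The forecaster argued that the hydroxyl group on C3 should support positive character building up there as that bond stretches. It expected making and breaking to be coupled, with both partial bonds appreciably stretched at the top of the path. The forecaster thought that the new bond should be the longer of the two, since the approach to C2 would begin at long range, while the ring bond should need only some lengthening before giving way. On the barrier, the forecaster reasoned that the small ring and the reactive side chain should ease the shift. It also thought that the reorganisation of the skeleton, and the loss of ring bonding ahead of full formation of the new bond, should keep the cost above that of a plain addition. On position, the forecaster's committed answer was that the transition state would be central.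

Now to the geometry at the top of the path. The calculation gives lengths of 1.74 Å for N8-C2 and 1.63 Å for N8-C3 at the transition state. For reference, it gives N8-C3 measuring 1.45 Å at the reactant end of the path and N8-C2 measuring 1.40 Å at the product end of the path.

How far has each bond gone? A word on terms: by bond order is meant the Wiberg bond order in the IAO basis, by charge the IAO charge, at B3LYP-D3(BJ)/def2-SVP. The calculation gives an N8-C2 bond order of 0.59 at the transition state and an N8-C3 bond order of 0.68. In terms of progress, N8-C2 has made 54% of its change in bond order, and N8-C3 has made 28% of its change in bond order. On average, the two forming and breaking bonds have made 41% of their change in bond order on average. The nitrogen that migrates carries, by the calculation, -0.29 e on N8 at the reactant end of the path and -0.17 e on N8 at the transition state.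

Next the energies, and the convention comes with them: what follows is electronic energy at ωB97M-V/def2-TZVP on geometries from B3LYP-D3(BJ)/def2-SVP in the gas phase wherever nothing else is named, with each barrier counted from the minimum at the reactant end of the path. The calculation gives a 29.4 kcal/mol barrier in electronic energy above the minimum at the reactant end of the path at ωB97M-V/def2-TZVP//B3LYP-D3(BJ)/def2-SVP in the gas phase. For the whole step it gives a reaction energy of -46.2 kcal/mol in electronic energy between the minima at the two ends of the path at ωB97M-V/def2-TZVP//B3LYP-D3(BJ)/def2-SVP in the gas phase.

That leaves the verdicts, item by item. On the new bond: the blind forecast of 2.05 Å for N8-C2 at the transition state came out 0.31 Å too long. On the ring bond: the forecast of 1.90 Å for N8-C3 came out 0.27 Å too long. On the position along the path: the blind forecast that the transition state would be central holds: this is a central transition state. On the barrier: the blind forecast of 26.0 kcal/mol for the barrier in electronic energy above the minimum at the reactant end of the path at ωB97M-V/def2-TZVP//B3LYP-D3(BJ)/def2-SVP in the gas phase came out 3.4 kcal/mol too low.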